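The reactant side shows one chain: a trifluoromethyl ketone joined to a carbon-carbon double bond, whose outer carbon bears an ether oxygen, which in turn carries an allyl group.
`O=C(C(F)(F)F)/[CH:7]=[CH:9]/[O:8][CH2:5][CH:2]=[CH2:3]>>O=C(C(F)(F)F)[C@H:7]([CH2:3][CH:2]=[CH2:5])[CH:9]=[O:8]`
In the drawn step C7-C3 forms and O8-C5 breaks, which turns the enol ether into an aldehyde and leaves the allyl group on carbon. The reacting atoms form a ring of six atoms at the transition state, in a boat shape.

The IAO charges on the labelled atoms, at B3LYP-D3(BJ)/def2-SVP, in e, each at the reactant end of the path, at the transition state and at the product end: C7 -0.31, -0.27, -0.21; C9 0.14, 0.20, 0.27; O8 -0.28, -0.40, -0.35; C5 -0.05, -0.11, -0.28; C2 -0.14, -0.16, -0.13; C3 -0.27, -0.18, -0.22. O8 is the ether oxygen of the drawing, placed between the vinyl carbon C9 and the allylic methylene C5, and it ends as the aldehyde oxygen; among the labelled atoms O8 has become more negative by 0.12 e on the way to the transition state, more than any other. By the transition state about half of the shift in charge on the labelled atoms has taken place.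

Once more in the order reactant end of the path, transition state, product end, the bonds that change have these Wiberg orders (IAO basis, at B3LYP-D3(BJ)/def2-SVP): C7-C3 0.00, 0.26, 0.93; O8-C5 0.92, 0.32, 0.00; C9-O8 1.18, 1.53, 1.95; C5-C2 1.02, 1.44, 1.97; C7-C9 1.65, 1.35, 0.96; C2-C3 1.97, 1.52, 1.03. O8-C5 is the bond from the ether oxygen to the allylic methylene group, and C7-C3 joins the carbon next to the ketone group to the terminal methylene carbon of the allyl group; of the bonds that form or break, O8-C5, which breaks, has come furthest at the transition state, 65% of its change in bond order, and C7-C3, which forms, least, 28%. Over the bonds that form or break (C7-C3 and O8-C5), and not over those that only change their order, the synchronicity at the transition state comes to 0.61; at 1 all of them would have gone through the same share of their change in bond order. Two of the changing bonds end at the oxygen O8, the one to the allyl group and the one to the vinyl carbon. Added up over the changing bonds that end at one atom, the Wiberg orders at the reactant end of the path, at the transition state and at the product end come to: O8 (O8-C5 and C9-O8): 2.10, 1.85, 1.95, lowest at the transition state. For the passage of the allyl group from oxygen to carbon through this ring, the calculation gives a barrier of 37.6 kcal/mol in electronic energy above the reactant at its lowest located minimum at ωB97M-V/def2-TZVP//B3LYP-D3(BJ)/def2-SVP in the gas phase.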